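Let us start with the bonds that have to be made and broken, and you can read them off the labelled atoms in this reaction: `COC(=O)[C:3]1=[C:6](C(=O)OC)[N:4](C)[C:5](=[O:7])[C:1]1=[O:2]>>COC(=O)[C:3](/[C:6](C(=O)OC)=[N:4]/C)=[C:1]=[O:2].[C-:5]#[O+:7]`. As drawn, from left to right, this step is a loss of carbon monoxide from a pyrrole-2,3-dione to an imidoylketene. Which bonds break? Two of them, N4-C5 and C5-C1, and both of them end at C5. Which bonds form? None between atoms that were apart in the reactant: every other change you see is a change of order between atoms that are already joined.

Now look at the reactant itself. It is a five-membered ring made of C1, C3, C6, N4 and C5. C1 and C5 are neighbours in that ring, and each carries a carbonyl oxygen: O2 on C1, O7 on C5. N4 carries a methyl group. C3 and C6 share the ring's double bond, and each of them carries a methyl ester group. What does C5 hold on to? It has three partners as drawn: N4, C1 and O7. Take away N4-C5 and C5-C1, and C5 leaves with O7 as carbon monoxide, where the double bond of the carbonyl group is drawn as a triple bond.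

What remains is an open chain, and what is new in it? N4-C6 rises to a double bond, and N4 keeps its methyl group, so this end of the chain is an imine. C1-C3 rises to a double bond, so C3, C1 and O2 now form the ketene unit. C3-C6 drops to a single bond and links these two units, with one ester group on each of its carbons.

Electronic energies in the gas phase, barriers from the reactant at its lowest located minimum; both levels on geometries from B3LYP-D3(BJ)/def2-SVP. This step's barrier reads 43.2 kcal/mol at B3LYP/def2-SVP and 42.5 kcal/mol at B3LYP-D3(BJ)/def2-SVP, a move by -0.7 kcal/mol. For that change the class's median is -0.5 kcal/mol over 84 steps computed alike; eight of ten lie between -1.0 kcal/mol and -0.1 kcal/mol; this step lies inside that span. Between B3LYP/def2-SVP and B3LYP-D3(BJ)/def2-SVP the class's median move is small, -0.5 kcal/mol: on a next step of this class computed alike it is the allowance that counts: 0.5 kcal/mol around the barrier at B3LYP/def2-SVP with the median added, as in eight of ten or more of these steps. Tried on this step: 42.7 kcal/mol expected, 42.5 kcal/mol found at B3LYP-D3(BJ)/def2-SVP: off by 0.2 kcal/mol, inside the allowance.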